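Start with the substrate as drawn, `COC(=O)c1ccc(/[CH:8]=[CH:1]\[CH2:5][O:4][CH:9]=[CH2:6])cc1`. A benzene ring with a methyl ester para to the chain sits on C8, one end of the C1-C8 double bond. That double bond is drawn cis, with the aryl ring and C5 on the same side. C5 is a methylene joined to O4, and O4 in turn carries a plain vinyl group made of C9 and C6. Neither C9 nor C6 has anything on it but hydrogen, and C1 has only C5 and a hydrogen. The ester sits out on the ring, away from all six of the atoms that matter here.

The change itself is a Claisen rearrangement, `COC(=O)c1ccc(/[CH:8]=[CH:1]\[CH2:5][O:4][CH:9]=[CH2:6])cc1>>COC(=O)c1ccc([C@H:8]([CH2:6][CH:9]=[O:4])[CH:1]=[CH2:5])cc1`. C6-C8 forms and O4-C5 breaks. C9-O4 rises to a double bond and C5-C1 rises to a double bond, while C6-C9 drops to a single bond and C1-C8 drops to a single bond. The product, `[CH2:5]=[CH:1][C@@H:8]([CH2:6][CH:9]=[O:4])c1ccc(C(=O)OC)cc1`, is an aldehyde. Its C8 carries the aryl ring, a new vinyl group built from C1 and C5, and the two-carbon chain of C6 and C9.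

Both paths make and break these same bonds, and they go by the names chair and boat. The reacting atoms form a ring of six atoms, and at the saddle point that ring lies roughly as in the chair form of cyclohexane on one path and the boat form on the other.

The forecaster reasoned that the cis double bond would push the aryl ring on C8 toward a pseudoaxial site in the chair. It reasoned that the boat would keep that ring away from the other ring atoms. The forecaster judged that a chair arrangement would stagger the partial bonds and that a boat would impose eclipsing across the ring. The forecaster expected that this preference would outweigh the cost of one pseudoaxial group. The forecaster thought that the cis geometry would erode the advantage of the chair and that it would stop short of reversing it. The forecaster expected that the chair path would have the lower barrier, and it guessed a size for the gap.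

The level is ωB97M-V/def2-TZVP//B3LYP-D3(BJ)/def2-SVP in the gas phase and the energies are given in electronic energy, unless something else is named; a barrier is counted from the reactant at its lowest located minimum. On the order of the two paths, the blind forecast that the chair path would have the lower barrier holds: the barrier in electronic energy above the reactant at its lowest located minimum at ωB97M-V/def2-TZVP//B3LYP-D3(BJ)/def2-SVP in the gas phase on the boat path, 40.7 kcal/mol, is higher than that on the chair path, 36.1 kcal/mol. The blind forecast of 2.0 kcal/mol for the gap by which the chair path would lie below the other, both barriers taken in electronic energy above the reactant at its lowest located minimum at ωB97M-V/def2-TZVP//B3LYP-D3(BJ)/def2-SVP in the gas phase, came out 2.6 kcal/mol too small.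

Setting the two routes side by side, the chair path is favoured over the boat path, of the paths computed, and the barrier in electronic energy above the reactant at its lowest located minimum at ωB97M-V/def2-TZVP//B3LYP-D3(BJ)/def2-SVP in the gas phase of the chair path lies 4.6 kcal/mol below that of the boat path. Both routes end in the one drawn product, and the reaction energy in electronic energy between the separate, relaxed molecules of the two sides at ωB97M-V/def2-TZVP//B3LYP-D3(BJ)/def2-SVP in the gas phase on the boat path, -15.7 kcal/mol, and that on the chair path, -15.7 kcal/mol, are about the same.

What do the two saddle points look like? By bond order is meant the Wiberg bond order in the IAO basis, by charge the IAO charge, at B3LYP-D3(BJ)/def2-SVP. The transition state is central in both paths. The two paths are about the same in the mean share of their change in bond order that the two forming and breaking bonds have made, the charge on O4, the charge on C5 and the charge on C8, all at the transition state. Where the two part company is synchronicity: the synchronicity at the chair transition state, 0.66, is larger than that at the boat transition state, 0.59. The terminal carbon of the vinyl group is worth a look as well, and the two structures carry a charge of -0.32 e on C6 at the chair transition state and a charge of -0.34 e on C6 at the boat transition state.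

Then come the two drawn bonds, O4-C5 and C6-C8, taken one route at a time. O4-C5 is further along than C6-C8 at the chair transition state, and O4-C5 is further along than C6-C8 at the boat transition state.

Finally, on the functional used for the geometries, the barrier in electronic energy above the reactant at its lowest located minimum at B3LYP-D3(BJ)/def2-SVP in the gas phase on the chair path, 30.4 kcal/mol, is lower than that on the boat path, 33.8 kcal/mol.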